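In `CS(=O)(=O)[N:1]=[N+:8]=[N-:4].CC(C)C[C:5]#[CH:2]>>CC(C)C[c:5]1[n:1](S(C)(=O)=O)[n:8][n:4][cH:2]1`, the methylsulfonyl group sits directly on N1, at one end of the nitrogen chain N1, N8, N4. The central atom N8 carries a formal positive charge, the far end N4 carries a formal negative charge and bears no substituent. Across the triple bond, C5 carries the isobutyl group through a methylene unit, while C2 carries only a hydrogen. The step drawn here, read from left to right, is a 1,3-dipolar cycloaddition of an azide to an alkyne. Partner A is `CS(=O)(=O)[N:1]=[N+:8]=[N-:4]`, which bears N1, N4 and N8, and partner B is `[CH:2]#[C:5]CC(C)C`, which bears C2 and C5.

Two bonds form: N1-C5 joins the sulfonyl-bearing nitrogen to the substituted carbon, and N4-C2 joins the bare nitrogen end to the carbon with the hydrogen. No atom leaves either partner, and the product is a ring of five atoms in which the sulfonyl and isobutyl groups stand on neighbouring ring atoms. The drawing leaves several matters open. Does the ring close in a single stretch of the path, or through an intermediate? How far apart are the reacting atoms at the transition state, and how much bonding has appeared between them? Which partner gives electrons? What does it cost to bend each partner into shape, and how high is the barrier?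

The optimised transition state, with its ring of five reacting atoms and a single imaginary frequency of 385i cm-1, has 2.31 Å for N1-C5 and 2.09 Å for N4-C2 at the transition state. In the product, the ring has N1-C5 at 1.38 Å at the product end of the path and N4-C2 at 1.37 Å. The path has a single stage. Charges are IAO charges and bond orders are Wiberg bond orders in the IAO basis, at B3LYP-D3(BJ)/def2-SVP. Between the partners, the transition state shows an N1-C5 bond order of 0.21 at the transition state and an N4-C2 bond order of 0.34. On average the two forming bonds stand at 22% of their change in bond order. This is an early transition state. Inside the partners, the same structure shows an N1-N8 bond order of 1.38 at the transition state, an N8-N4 bond order of 2.13 and a C5-C2 bond order of 2.51.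

Now the direction of electron flow. Partner B has given up 0.13 e of charge at the transition state, and partner A has taken up 0.13 e of charge at the transition state. The substituted alkyne carbon carries -0.02 e on C5 at the reactant end of the path and then 0.05 e on C5 at the transition state.

The energies come next, and with them the cost of reaching this geometry. What follows is free energy (harmonic, 1 atm) at ωB97M-V/def2-TZVP on geometries from B3LYP-D3(BJ)/def2-SVP in the gas phase, with each barrier counted from the complex of the two partners, wherever nothing else is named. For the bending of the two partners, the electronic energies are taken apart: the 23.3 kcal/mol of electronic energy to distort partner A, the 7.3 kcal/mol of electronic energy to distort partner B and the electronic interaction energy of -20.6 kcal/mol between them add up to the barrier of 10.0 kcal/mol in electronic energy above the separated molecules at B3LYP-D3(BJ)/def2-SVP in the gas phase. The climb in free energy comes out as a barrier that comes to 24.1 kcal/mol above the complex of the two partners, in free energy (harmonic, 1 atm) at ωB97M-V/def2-TZVP//B3LYP-D3(BJ)/def2-SVP in the gas phase. Where does the step end? The ring product stands at the close of the path, with a -54.1 kcal/mol reaction energy between the minima at the two ends of the path, in free energy (harmonic, 1 atm) at ωB97M-V/def2-TZVP//B3LYP-D3(BJ)/def2-SVP in the gas phase.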